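`C[CH2:6][c:1]1[n:12][n:11][nH][cH:9]1>>C[CH:6]=[C:1]1[NH:12][N-:11]N[CH+:9]1` is the first reaction and `[H]/N=C(N)/[C:8](C)=[C:7](\[NH2:3])[CH2:5]C>>[H]/N=C(\N)[C:8](C)([C-:7]=[NH2+:3])[CH2:5]C` is the second.

Start with the first. What goes in is one neutral molecule: a five-membered ring of two carbons and three nitrogens with an ethyl group on it. Walking round the ring from the substituted carbon gives C1, then N12, then N11, then a third nitrogen that carries a hydrogen, then C9, which carries a hydrogen of its own, and back to C1. The ethyl group hangs off C1 through its methylene carbon C6, and H6 is one of the two hydrogens on C6. N12 and N11 carry no hydrogen in the drawing. Counting bonds to hydrogen off the structure gives seven: five on the ethyl group, one on C9 and one on the third nitrogen.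

Now what changes. One hydrogen moves from carbon to nitrogen: C6-H6 breaks and N12-H6 forms. H6 starts on C6 and ends on N12, and C1 is the atom between those two. C6-C1 rises to a double bond, which lies outside the ring, and the ethyl group has turned into an ethylidene group, with C6 holding its methyl group and one remaining hydrogen. Inside the ring, C1-C9 drops to a single bond, and N11-N12 drops to a single bond as well. The ring has five members at the end too, with the same atoms in the same sequence. The third nitrogen keeps its hydrogen, C9 keeps its hydrogen, and the terminal methyl group takes no part in the drawn changes. What is there at the end that was not there at the start: a bond from N12 to hydrogen, a carbon-carbon double bond outside the ring, and two formal charges, minus on N11 and plus on C9. The molecule as a whole is neutral on both sides, and the product is an isomer of the reactant.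

All barriers here stand at ωB97M-V/def2-TZVP on geometries from B3LYP-D3(BJ)/def2-SVP in the gas phase; each barrier is counted from the minimum at the reactant end of the path. A frequency calculation at B3LYP-D3(BJ)/def2-SVP gives the zero-point and thermal terms; the temperature is 298.15 K. The first reaction's barrier in kcal/mol: electronic energy 86.2; with zero-point energy 81.6; enthalpy 81.7; free energy (harmonic, 1 atm) 81.7; free energy (low modes after Grimme, 1 M) 81.4.

The second reaction starts from an open chain, with no ring anywhere in the drawing. At its centre stands the carbon-carbon double bond between C7 and C8. C8 carries a methyl group and an amidine carbon, meaning a carbon with a doubly bonded nitrogen and an amino group on it. C7 carries the amino group of N3 and an ethyl group, attached through its methylene carbon C5. Counting bonds to hydrogen here gives thirteen: one on the doubly bonded nitrogen, two on the neighbouring amino group, two on N3, three on the methyl group of C8 and five on the ethyl group.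

What moves is the whole ethyl group, from C7 over to its neighbour C8. C5-C7 breaks and C5-C8 forms. C7-C8 drops to a single bond, and C7-N3 rises to a double bond. Every hydrogen ends on the atom it started on: N3 has two on both sides of the arrow. C8 ends with four carbon neighbours: its methyl group, C5, C7 and the amidine carbon. C7 ends bonded to C8 and N3 and to nothing else. The formal charges at the end are minus on C7 and plus on N3, on a molecule neutral overall, and the product is again an isomer of the reactant. At the transition state three of the four named atoms form a ring, and one of the bonds that change lies outside it.

From electronic energy to free energy, the second reaction's barrier in kcal/mol reads 82.9 (electronic energy), 80.6 (zero-point energy added), 80.6 (enthalpy), 81.0 (free energy, harmonic, 1 atm), 80.9 (free energy, low modes after Grimme, 1 M).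

Each drawing has one molecule on the left and one on the right. From 1 atm to 1 M neither free-energy barrier moves: in each reaction one species becomes one saddle point. Apart from the standard state, the last step moves the first reaction's barrier by about -0.3 and the second's by about -0.2 kcal/mol: the low modes' treatment after Grimme.

Both reactants are neutral, both carry an ethyl group, and both hold three nitrogens. Both products carry a plus and a minus on a neutral molecule. The placing of the charges differs: the first reaction ends with the minus on a ring nitrogen and the plus on a ring carbon, the second with the minus on a carbon and the plus on a nitrogen. The molecules differ too: a five-membered ring with four carbons in the molecule and seven heavy atoms beside an open chain with six carbons and nine heavy atoms. What travels differs as well: in the first reaction a single hydrogen leaves the ethyl group and the group stays on its carbon; in the second reaction the ethyl group holds on to all its hydrogens and changes its carbon. One drawing breaks a bond from carbon to hydrogen and makes one from nitrogen to hydrogen, the other breaks one bond between two carbons and makes another.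

With both drawings read, in the first reaction a hydrogen is among the atoms whose bonds form or break, in the second reaction none is; both start from one molecule and end as one; the two are paired because their electronic barriers lie within 5.0 kcal/mol, their heavy atoms within three, they share no molecule and are not of one class. In electronic energy the first reaction's barrier is the higher by 3.3 kcal/mol; in free energy (low modes after Grimme, 1 M) the two lie within 1.0 kcal/mol of each other: the gap has closed to within that mark. Zero-point energy gives -2.3, the step to enthalpy +0.1, the step to free energy -0.4 and the last step -0.2 kcal/mol to the first reaction's barrier less the second's: in sum -2.8 kcal/mol, from +3.3 kcal/mol in electronic energy to +0.5 kcal/mol in free energy (low modes after Grimme, 1 M); a plus raises the first reaction's barrier against the second's. No other step moves the gap as far as zero-point energy does; among pairs of this kind (a hydrogen at the changing bonds in one reaction alone; both from one molecule to one) drawn as this one is, computed alike, in which one step leads at all, it is that step in 74 of every 100. Zero-point energy shifts the first reaction's barrier by -4.6 and the second reaction's by -2.3 kcal/mol; 2.3 kcal/mol lies between the two steps, and the lower one is the first reaction's.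

C6-H6, the bond that breaks, sits on the methylene carbon of the ethyl group that hangs off ring atom C1. Above 2,500 cm-1 the first reaction has seven modes in the reactant and six at the saddle point, the second thirteen and thirteen; in both the first count equals the number of bonds to hydrogen atoms; the first reaction has one such mode fewer at its saddle point and one bond to hydrogen that breaks, C6-H6; the second reaction has none fewer and none that breaks. Split into stretches of the drawn bonds to hydrogen and everything else, the first reaction's zero-point step has -4.8 from the modes above 2,500 cm-1 and +0.2 kcal/mol from all other modes together, the second's +0.2 and -2.5 kcal/mol: the part of the modes above 2,500 cm-1 is the lower in the first reaction, by 5.0 kcal/mol. Back at our own pair, as in 79 of 100 pairs of this kind, the reaction with a hydrogen among the atoms whose bonds form or break has the lower zero-point step; this share is counted over all pairs of the kind, and asks only which zero-point step is the lower. Stretches of bonds to hydrogen make up the modes above 2,500 cm-1; the first reaction's saddle point has one such stretch fewer than the reactant, that of the bond to hydrogen that breaks, and that stretch's zero-point energy comes off the barrier; the modes above 2,500 cm-1 put 5.0 kcal/mol between the two zero-point steps, and all other modes together take back 2.7 kcal/mol of it.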